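`CCC/[C:4](C)=[S+:7]/[O-:9].C[C:1]#[C:5]Br`

At the saddle point of this step the reacting atoms form a ring of five atoms, C4, S7, O9, C1 and C5, in the reaction `CCC/[C:4](C)=[S+:7]/[O-:9].C[C:1]#[C:5]Br>>CCC[C@@:4]1(C)[S:7][O:9][C:1](C)=[C:5]1Br`. The step drawn here, read from left to right, is a 1,3-dipolar cycloaddition of a sulfine (a thiocarbonyl oxide) to an alkyne.

What do the drawn structures demand? On the left, C4 carries a propyl group and a methyl group and is doubly bonded to S7, which bears the positive charge. S7 is singly bonded to O9, which bears the negative charge. The other molecule has the triple bond C1-C5, with a methyl group on C1 and a bromine atom on C5. Two bonds form, C4-C5 and O9-C1. C4-S7 drops to a single bond, and C1-C5 is drawn as a double bond on the right.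

Where does the saddle point come from? Its geometry and those of the minima on both sides were optimised at B3LYP-D3(BJ)/def2-SVP in the gas phase. Every other level below is a single point on those geometries. What barrier does the level of the geometry give, and what do the other levels give for this same saddle point?

Unless something else is named, an energy here is an electronic energy at B3LYP-D3(BJ)/def2-SVP in the gas phase, and a barrier is counted from the separated molecules. For this step the calculation gives a 12.7 kcal/mol barrier in electronic energy above the separated molecules at B3LYP-D3(BJ)/def2-SVP in the gas phase.

Now the other levels, one functional after another and one basis set after another. The single points start with a 22.7 kcal/mol barrier in electronic energy above the separated molecules at B3LYP/def2-SVP//B3LYP-D3(BJ)/def2-SVP in the gas phase. Next stands a 16.4 kcal/mol barrier in electronic energy above the separated molecules at M06-2X/6-31G(d)//B3LYP-D3(BJ)/def2-SVP in the gas phase. The following two levels share a functional and differ in basis set. One of them yields an 18.9 kcal/mol barrier in electronic energy above the separated molecules at ωB97X-D/def2-SVP//B3LYP-D3(BJ)/def2-SVP in the gas phase. The other yields a 26.6 kcal/mol barrier in electronic energy above the separated molecules at ωB97X-D/def2-TZVP//B3LYP-D3(BJ)/def2-SVP in the gas phase. The series closes with a 22.5 kcal/mol barrier in electronic energy above the separated molecules at ωB97M-V/def2-TZVP//B3LYP-D3(BJ)/def2-SVP in the gas phase.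

And what separates the two ends of the reaction? The calculation arrives at a reaction energy of -65.6 kcal/mol in electronic energy between the separate, relaxed molecules of the two sides at B3LYP-D3(BJ)/def2-SVP in the gas phase. The single points begin with a reaction energy of -55.7 kcal/mol in electronic energy between the separate, relaxed molecules of the two sides at B3LYP/def2-SVP//B3LYP-D3(BJ)/def2-SVP in the gas phase. Then comes a reaction energy of -70.0 kcal/mol in electronic energy between the separate, relaxed molecules of the two sides at M06-2X/6-31G(d)//B3LYP-D3(BJ)/def2-SVP in the gas phase. The pair that shares a functional yields a reaction energy of -68.8 kcal/mol in electronic energy between the separate, relaxed molecules of the two sides at ωB97X-D/def2-SVP//B3LYP-D3(BJ)/def2-SVP in the gas phase and a reaction energy of -51.0 kcal/mol in electronic energy between the separate, relaxed molecules of the two sides at ωB97X-D/def2-TZVP//B3LYP-D3(BJ)/def2-SVP in the gas phase. The series ends with a reaction energy of -55.4 kcal/mol in electronic energy between the separate, relaxed molecules of the two sides at ωB97M-V/def2-TZVP//B3LYP-D3(BJ)/def2-SVP in the gas phase.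

How large is the difference between each level and the level of the geometry? The dispersion term is a part of that level, and it comes up here on its own: at B3LYP-D3(BJ)/def2-SVP, in electronic energy, the D3(BJ) dispersion term lowers the barrier, counted from the separated molecules, by 10.0 kcal/mol. In the same order of levels as before, set against B3LYP-D3(BJ)/def2-SVP, M06-2X/6-31G(d)//B3LYP-D3(BJ)/def2-SVP raises the barrier, counted from the separated molecules, by 3.7 kcal/mol, both in electronic energy in the gas phase. Next, set against B3LYP-D3(BJ)/def2-SVP, ωB97X-D/def2-SVP//B3LYP-D3(BJ)/def2-SVP raises the barrier, counted from the separated molecules, by 6.2 kcal/mol, both in electronic energy in the gas phase. For the other member of the pair, set against B3LYP-D3(BJ)/def2-SVP, ωB97X-D/def2-TZVP//B3LYP-D3(BJ)/def2-SVP raises the barrier, counted from the separated molecules, by 13.9 kcal/mol, both in electronic energy in the gas phase. Finally, set against B3LYP-D3(BJ)/def2-SVP, ωB97M-V/def2-TZVP//B3LYP-D3(BJ)/def2-SVP raises the barrier, counted from the separated molecules, by 9.7 kcal/mol, both in electronic energy in the gas phase.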